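Let us start with what you can read off the drawing: `[H]/N=[C:6](\C[C:1](C)=[O:4])[NH:3]C>>[H]/N=[C:6]1\C[C@:1](C)([NH:3]C)[O:4]1`. What sits on C6? Three things: an imine nitrogen carrying its hydrogen, the amino nitrogen N3, and a methylene carbon. N3 bears one hydrogen and a methyl group, and C6 with its two nitrogens is the centre of an amidine. And what lies on the far side of that methylene carbon? C1, the carbonyl carbon of a ketone, which also holds a methyl group and is double-bonded to O4. You are looking at one open chain, with a single methylene carbon between C6 and C1.

By its class are meant the steps of two public data sets, computed anew, that share its pattern of bonds formed, broken and changed in order between the same elements.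

Now to the step itself. What has to happen between these atoms? N3 has to leave C6 and attach to C1, while O4 takes up a bond to C6. Bond by bond: N3-C1 forms, C6-O4 forms, N3-C6 breaks, and C1-O4 drops to a single bond. The imine nitrogen, the methylene carbon and the two methyl groups keep their bonds as drawn, and the hydrogen on N3 stays on N3. What is new in the product, `[H]/N=[C:6]1\C[C@:1](C)([NH:3]C)[O:4]1`? A four-membered ring made up of C6, O4, C1 and the methylene carbon. C1 now bears four different groups: its methyl group, the methylamino group, O4 and the methylene carbon, and the drawing gives this centre a defined configuration. C6 keeps its imine nitrogen and now bears O4 in place of N3.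

Electronic energies in the gas phase, barriers from the minimum at the reactant end of the path; both levels on geometries from B3LYP-D3(BJ)/def2-SVP.

82.3 kcal/mol at B3LYP/def2-SVP, 81.0 kcal/mol at B3LYP-D3(BJ)/def2-SVP: this step's barrier moves by -1.3 kcal/mol between the two.

Eight of ten of the 96 steps of its class computed alike show a move between -1.0 kcal/mol and +0.2 kcal/mol, with a median of -0.3 kcal/mol: this step lies under the lower end of that span.

The class's median move, -0.3 kcal/mol, is small: what counts on a next step of this class computed alike is the allowance: the barrier at B3LYP/def2-SVP with the median added came within 0.7 kcal/mol of the barrier at B3LYP-D3(BJ)/def2-SVP in eight of ten or more of these steps.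

For this step the sum did not come within the allowance: 82.0 kcal/mol, 1.0 kcal/mol from its barrier at B3LYP-D3(BJ)/def2-SVP; taken as it is, the barrier at B3LYP/def2-SVP misses that at B3LYP-D3(BJ)/def2-SVP by 1.3 kcal/mol; this step is one of the 96 steps counted.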